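The groups at the reacting atoms can be read from the drawing of the step: `Cc1ccc([N:8]=[N+:7]=[N-:2])cc1.C[C:4]#[CH:3]>>Cc1ccc(-[n:8]2[n:7][n:2][c:4](C)[cH:3]2)cc1`. The step drawn here, read from left to right, is a 1,3-dipolar cycloaddition of an azide to an alkyne. The azide, `Cc1ccc([N:8]=[N+:7]=[N-:2])cc1`, is a chain of three nitrogens, N8, N7 and N2, in which N8 is bonded to a benzene ring that carries a methyl group in the para position. N7 bears the formal positive charge, and N2, at the open end of the chain, bears the formal negative charge. The alkyne, `[CH:3]#[C:4]C`, is propyne: C3 is its terminal carbon and carries a hydrogen, while C4 carries a methyl group. Two bonds form: N8-C3 joins the nitrogen bearing the benzene ring to the alkyne carbon bearing hydrogen, and N2-C4 joins the end nitrogen of the chain to the alkyne carbon bearing methyl. The triple bond C3-C4 and the bond N7-N2, drawn double in the azide, both become bonds of the new ring. The product, `Cc1ccc(-[n:8]2[cH:3][c:4](C)[n:2][n:7]2)cc1`, is a triazole: a five-membered ring of three adjacent nitrogens and two adjacent carbons, in which the two substituents stand on N8 and C4, with C3 between them.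

A barrier is counted from the separated molecules; nothing was optimised in a solvent model: the gas-phase geometries are kept, and the energy in such a model is computed on them as they are; every barrier here is an electronic energy at B3LYP-D3(BJ)/def2-SVP. This step's barrier stands at 15.3 kcal/mol in the gas phase and at 17.2 kcal/mol in a conductor-like polarizable continuum model of acetonitrile; that makes a shift of +1.9 kcal/mol. Across the 486 steps counted in this class, the shift of the barrier has +2.0 kcal/mol as its median and +1.0 kcal/mol to +3.1 kcal/mol as the span of eight in ten; this step belongs to those counted and lies within that span. Where a further step of this class comes in, its barrier in the gas phase plus 2.0 kcal/mol stands for the one in the conductor-like model of acetonitrile, in most cases within 1.1 kcal/mol, the span's greatest distance from the median; such a margin leaves the continuum model's own error aside; the margin of this class is larger than half of its median shift (1.1 kcal/mol against 2.0 kcal/mol): in eight of ten counted steps the barrier shifts the same way, by +1.0 kcal/mol at one end and +3.1 kcal/mol at the other. With this step's own numbers the rule reads 15.3 kcal/mol plus 2.0 kcal/mol, or 17.3 kcal/mol, beside 17.2 kcal/mol computed in the conductor-like model of acetonitrile, a distance of 0.1 kcal/mol, inside the margin; the barrier in the gas phase, left as it is, lies 1.9 kcal/mol from the value computed in the conductor-like model of acetonitrile.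

How often such an estimate holds was counted on some computed cases of the class; for further cases it may hold less often.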